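I start with what sits on the reacting atoms. The diene is `O=[N+]([O-])/[CH:3]=[CH:5]/[CH:8]=[CH2:2]`. C3 carries the nitro group, and the chain runs C3, C5, C8, C2, with C2 a plain methylene end. The partner is `O=C1OC[CH:6]=[CH:9]1`, a five-membered lactone. C9 is joined to the carbonyl carbon, C6 to the ring methylene next to oxygen.

Now the bonds. C2-C9 forms and C3-C6 forms. C2-C8, C5-C3 and C9-C6 each drop to a single bond. C8-C5 rises to a double bond. The product is `O=C1OC[C@H:6]2[C@@H:3]([N+](=O)[O-])[CH:5]=[CH:8][CH2:2][C@@H:9]12`, a cyclohexene fused to the lactone. The reacting atoms form a ring of six at the endo transition state.

How high is the climb? The forecaster reasoned that both partners carry withdrawing groups, so that their frontier orbitals should pair badly. It thought the diene would also pay to reach the shape it needs for ring closure. It expected bond formation at the nitro-bearing carbon to be hampered. For the reaction energy, the forecaster argued that trading two pi bonds for two sigma bonds should release energy. It thought the lost conjugation of the nitro group and of the carbonyl would take some of that back.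

I fix my convention before any energy: the level is ωB97M-V/def2-TZVP//B3LYP-D3(BJ)/def2-SVP in the gas phase and the energies are given in electronic energy, unless something else is named; a barrier is counted from the separated molecules. I commit to the saddle point, where the calculation finds a barrier in electronic energy above the separated molecules at ωB97M-V/def2-TZVP//B3LYP-D3(BJ)/def2-SVP in the gas phase that comes to 17.8 kcal/mol. The blind forecast of 25.0 kcal/mol for the barrier in electronic energy above the separated molecules at ωB97M-V/def2-TZVP//B3LYP-D3(BJ)/def2-SVP in the gas phase came out 7.2 kcal/mol too high. The two sides are joined by a -41.2 kcal/mol reaction energy in electronic energy between the separate, relaxed molecules of the two sides at ωB97M-V/def2-TZVP//B3LYP-D3(BJ)/def2-SVP in the gas phase. On that quantity, the blind forecast of -28.0 kcal/mol for the reaction energy in electronic energy between the separate, relaxed molecules of the two sides at ωB97M-V/def2-TZVP//B3LYP-D3(BJ)/def2-SVP in the gas phase came out 13.2 kcal/mol too high.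

That was one kind of energy. I walk through the others. With vibrations at rest counted in, going from electronic energy to electronic energy with zero-point energy at B3LYP-D3(BJ)/def2-SVP in the gas phase raises the barrier, counted from the separated molecules, by 1.9 kcal/mol. Next step: going from electronic energy to enthalpy at B3LYP-D3(BJ)/def2-SVP in the gas phase raises the barrier, counted from the separated molecules, by 1.1 kcal/mol. A further step follows, and going from electronic energy to free energy (harmonic, 1 atm) at B3LYP-D3(BJ)/def2-SVP in the gas phase raises the barrier, counted from the separated molecules, by 15.7 kcal/mol. A standard state fixes the concentration to which every dissolved species is referred. With the low modes treated and that state chosen, I get a barrier in free energy (low modes after Grimme, 1 M) above the separated molecules at ωB97M-V/def2-TZVP//B3LYP-D3(BJ)/def2-SVP in the gas phase that comes to 31.9 kcal/mol.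

Now I change the starting point. The two partners form a complex, and from it the same saddle point shows a barrier in electronic energy above the complex of the two partners at ωB97M-V/def2-TZVP//B3LYP-D3(BJ)/def2-SVP in the gas phase that comes to 23.4 kcal/mol.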